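`Br[C:7]#[N+:2][O-:4].C[C:9](c1ccccc1Cl)=[CH2:3]`

C7-C9 and O4-C3 are the two bonds I have to make, and the reaction as drawn is `Br[C:7]#[N+:2][O-:4].C[C:9](c1ccccc1Cl)=[CH2:3]>>C[C@:9]1(c2ccccc2Cl)[C:7](Br)=[N:2][O:4][CH2:3]1`. No bond is drawn as breaking outright. C9-C3 drops to a single bond. C7-N2 is triple on the left and double on the right. On the left, N2 carries the positive charge and O4 the negative one. C7 keeps its bromine throughout. C9 keeps its methyl group and its chlorophenyl ring. Now I walk round the product: C9, C7, N2, O4, C3, and back to C9. That is a ring of five atoms. As drawn, from left to right, this step is a 1,3-dipolar cycloaddition of a nitrile oxide to an alkene. At the saddle point, the reacting atoms form a ring of five atoms as well.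

Now I need energies. The level is B3LYP-D3(BJ)/def2-SVP in the gas phase, the energies are given in electronic energy and a barrier is counted from the separated molecules, unless something else is named. The saddle point and the minima on both sides were optimised at that level. Every other level here is a single point on those geometries. So two questions are open. How high is the barrier at each level? What reaction energy goes with it?

I begin with the geometry's own level. The calculation gives a barrier of 6.5 kcal/mol in electronic energy above the separated molecules at B3LYP-D3(BJ)/def2-SVP in the gas phase. Beside it I write a reaction energy of -47.1 kcal/mol in electronic energy between the separate, relaxed molecules of the two sides at B3LYP-D3(BJ)/def2-SVP in the gas phase.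

Next I take the two levels that share a functional and differ in basis set. The first of them yields a barrier of 10.9 kcal/mol in electronic energy above the separated molecules at M06-2X/6-31G(d)//B3LYP-D3(BJ)/def2-SVP in the gas phase. I note a reaction energy of -57.8 kcal/mol in electronic energy between the separate, relaxed molecules of the two sides at M06-2X/6-31G(d)//B3LYP-D3(BJ)/def2-SVP in the gas phase. Set against B3LYP-D3(BJ)/def2-SVP, M06-2X/6-31G(d)//B3LYP-D3(BJ)/def2-SVP raises the barrier, counted from the separated molecules, by 4.4 kcal/mol; both barriers are in electronic energy in the gas phase.

Its partner yields a barrier of 15.2 kcal/mol in electronic energy above the separated molecules at M06-2X/def2-TZVP//B3LYP-D3(BJ)/def2-SVP in the gas phase. I note a reaction energy of -50.0 kcal/mol in electronic energy between the separate, relaxed molecules of the two sides at M06-2X/def2-TZVP//B3LYP-D3(BJ)/def2-SVP in the gas phase. Set against B3LYP-D3(BJ)/def2-SVP, M06-2X/def2-TZVP//B3LYP-D3(BJ)/def2-SVP raises the barrier, counted from the separated molecules, by 8.7 kcal/mol; both barriers are in electronic energy in the gas phase.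

Now another functional. Here I get a barrier of 10.0 kcal/mol in electronic energy above the separated molecules at PBE0-D3(BJ)/def2-TZVP//B3LYP-D3(BJ)/def2-SVP in the gas phase. Alongside stands a reaction energy of -50.5 kcal/mol in electronic energy between the separate, relaxed molecules of the two sides at PBE0-D3(BJ)/def2-TZVP//B3LYP-D3(BJ)/def2-SVP in the gas phase. Set against B3LYP-D3(BJ)/def2-SVP, PBE0-D3(BJ)/def2-TZVP//B3LYP-D3(BJ)/def2-SVP raises the barrier, counted from the separated molecules, by 3.5 kcal/mol; both barriers are in electronic energy in the gas phase.

One level remains. Computed on the same structures, it has a barrier of 12.3 kcal/mol in electronic energy above the separated molecules at ωB97M-V/def2-TZVP//B3LYP-D3(BJ)/def2-SVP in the gas phase. Its other entry is a reaction energy of -53.8 kcal/mol in electronic energy between the separate, relaxed molecules of the two sides at ωB97M-V/def2-TZVP//B3LYP-D3(BJ)/def2-SVP in the gas phase. Set against B3LYP-D3(BJ)/def2-SVP, ωB97M-V/def2-TZVP//B3LYP-D3(BJ)/def2-SVP raises the barrier, counted from the separated molecules, by 5.8 kcal/mol; both barriers are in electronic energy in the gas phase.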